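`C[C:3](=[O:2])[CH:4]=[C:9]=[O:8].FC(F)(F)[C:1]#[CH:6]>>C[c:3]1[o:2][c:1](C(F)(F)F)[cH:6][c:9](=[O:8])[cH:4]1`

`FC(F)(F)[C:3]([CH:4]=[C:9]=[O:8])=[O:2].FC(F)(F)[C:1]#[CH:6]>>FC(F)(F)[c:3]1[cH:4][c:9](=[O:8])[cH:6][c:1](C(F)(F)F)[o:2]1`

The pair shown is made of two reactions of a single class: from left to right as drawn, a [4+2] cycloaddition of an alpha-oxoketene with an alkyne to a 4H-pyran-4-one each time.

The two reactions differ at one place: C3 bears a methyl group in the methyl member and a trifluoromethyl group in the trifluoromethyl member. The left-hand side of each holds two molecules. One is the alpha-oxoketene, in which C3 is double-bonded to O2 and single-bonded to C4, C4 is double-bonded to C9, and C9 is double-bonded to O8. The other is the alkyne, with its triple bond C1-C6 and a trifluoromethyl group on C1. The right-hand side of each holds one molecule, a six-membered ring of O2, C3, C4, C9, C6 and C1, with O8 as a carbonyl oxygen on C9.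

Two bonds form, O2-C1 and C9-C6, and they close the ring. No connection between atoms is gone; what is lost is multiple bonding. O2-C3 drops to a single bond, C4-C9 drops to a single bond, and C1-C6 drops to a double bond, while C3-C4 rises to a double bond.

The changed group sits on C3 on both sides, and so on an atom whose bonds change. On the right-hand side, C3 is a ring carbon next to O2, one end of the new bond O2-C1. C4 stands between C3 and C9, one end of the new bond C9-C6. The right-hand side of the trifluoromethyl member carries one such group on C3 and one on C1, on either side of O2.

Both reaction energies are defined alike: the difference between the separate, relaxed molecules of the two sides, with the left-hand side subtracted; the reaction energies compared are electronic ones, from the single level B3LYP-D3(BJ)/def2-SVP; structures are not part of the comparison: reactants and products are the gas-phase ones in both media; lower means further towards the negative; at 1.0 kcal/mol or less apart, two reaction energies are too close to call.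

For the reaction energy in the gas phase the calculation returns -66.6 kcal/mol for the methyl member and -64.4 kcal/mol for the trifluoromethyl member: a difference of 2.2 kcal/mol, and the methyl member lies lower.

In a conductor-like polarizable continuum model of toluene, -65.9 kcal/mol is computed as the reaction energy of the methyl member, -63.5 kcal/mol as that of the trifluoromethyl member, so that the methyl member lies 2.4 kcal/mol lower.

Subtracting the methyl member's reaction energy from the trifluoromethyl member's gives the energy of a formal exchange: the trifluoromethyl member's reaction forwards, the methyl member's backwards.

Between the gas phase and the conductor-like model of toluene the shifts in reaction energy are +0.7 kcal/mol for the methyl member, +0.9 kcal/mol for the trifluoromethyl member; the difference was +2.2 kcal/mol and becomes +2.4 kcal/mol: a change of 0.2 kcal/mol.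

For this class the count runs over 333 pairs, which draw on 229 reactions: signs aside, the median is 0.6 kcal/mol for a reaction energy's shift and 0.2 kcal/mol for a difference's change, and 0.5 kcal/mol bounds the change in eight pairs out of ten; of 217 pairs with a lower member in the gas phase, that member is still the lower in the conductor-like model of toluene in 207, the other one in none, and the call is too close in 10; this pair was itself counted.

In the case of one more pair from this class, the difference in the gas phase serves as the estimate in the conductor-like model of toluene, to within 0.5 kcal/mol eight times out of ten; the lower member stays the lower in 207 of 217 pairs that can be ranked; single reaction energies are shifted at least twice as much, 0.6 kcal/mol against 0.2 kcal/mol in the median; whether the continuum model is right in itself, these counts do not say.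

This pair's own difference changes by 0.2 kcal/mol between the two settings, within the rule's 0.5 kcal/mol; the methyl member stays the lower member, in the gas phase and in the conductor-like model of toluene.

How often such an estimate holds was counted on some computed cases of the class; for further cases it may hold less often.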